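`CC(=O)OC[C:5]1([S@:7](C)=[O:10])CC[CH2:2]1`

Start with the starting material as drawn, `CC(=O)O[CH2:1][C:5]1([S@:7](C)=[O:10])CCC1`. The carbon to watch is C5. It is a member of a four-membered ring, and it carries the sulfinyl group, with S7 bonded straight to C5, a methyl group on sulfur and O10 as the sulfinyl oxygen. C5 has no hydrogen of its own. It has three carbon neighbours, and each of them carries hydrogens. Outside the ring sits C1, a methylene carbon that also bears the oxygen of the ester group. Inside the ring are two methylene neighbours, and C2 is the one labelled for the ring route.

That gives a fork. O10 takes a hydrogen from a neighbour of C5, the bond from C5 to sulfur breaks, and an alkene is left.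

Path 1 uses the hydrogen H1 on C1: `CC(=O)O[CH2:1][C:5]1([S@:7](C)=[O:10])CCC1>>CC(=O)O[CH:1]=[C:5]1CCC1.C[S:7][OH:10]`. Here the H1-O10 bond forms, H1-C1 breaks and C5-S7 breaks, and C1-C5 rises to a double bond while S7-O10 drops to a single bond. That double bond lies outside the ring in `CC(=O)O[CH:1]=[C:5]1CCC1`, with the ester oxygen on C1.

Path 2 uses the hydrogen H2 on the ring carbon C2: `CC(=O)OC[C:5]1([S@:7](C)=[O:10])CC[CH2:2]1>>CC(=O)OC[C:5]1=[CH:2]CC1.C[S:7][OH:10]`. Here the H2-O10 bond forms, H2-C2 breaks and C5-S7 breaks, and C2-C5 rises to a double bond while S7-O10 drops to a single bond. That double bond lies inside the four-membered ring in `CC(=O)OC[C:5]1=[CH:2]CC1`, and the ester oxygen stays on a methylene carbon bonded to C5. In each path one bond forms and two break. Both paths hand over the same small molecule, `C[S:7][OH:10]`, with sulfur and O10 still joined. The two paths differ in one thing: which neighbour of C5 gives up its hydrogen.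

The forecaster reasoned that the ester oxygen would lend its lone pair to the forming double bond of path 1. It reasoned that the same oxygen would loosen H1 on C1. The forecaster thought that a double bond inside the four-membered ring would be a burden for path 2. The two ring carbons would have to flatten in a way the small ring resists, and the transition state would already feel part of this. The forecaster thought that H2 would be a plain ring hydrogen with nothing to help it along. The forecaster expected that path 1 would have the lower barrier. The forecaster judged that the gap would reflect a good part of the penalty for the ring alkene plus the help from the oxygen.

Unless something else is named, an energy here is an electronic energy at ωB97M-V/def2-TZVP on geometries from B3LYP-D3(BJ)/def2-SVP in the gas phase and a barrier is counted from the reactant at its lowest located minimum. On the barriers themselves, the blind forecast that path 1 would have the lower barrier does not hold: the barrier in electronic energy above the reactant at its lowest located minimum at ωB97M-V/def2-TZVP//B3LYP-D3(BJ)/def2-SVP in the gas phase on path 1, 42.4 kcal/mol, is higher than that on path 2, 39.2 kcal/mol. The blind forecast of 5.0 kcal/mol for the gap by which path 1 would lie below the other, both barriers taken in electronic energy above the reactant at its lowest located minimum at ωB97M-V/def2-TZVP//B3LYP-D3(BJ)/def2-SVP in the gas phase, came out 8.2 kcal/mol too large.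

Put the two paths side by side: the barrier in electronic energy above the reactant at its lowest located minimum at ωB97M-V/def2-TZVP//B3LYP-D3(BJ)/def2-SVP in the gas phase of path 1 lies 3.2 kcal/mol above that of path 2, and path 2 is favoured over path 1, of the paths computed.

Now the end points of the two reactions, where the alkenes differ in the place of the double bond. Here the reaction energy in electronic energy between the separate, relaxed molecules of the two sides at ωB97M-V/def2-TZVP//B3LYP-D3(BJ)/def2-SVP in the gas phase on path 2, 25.4 kcal/mol, is higher than that on path 1, 23.1 kcal/mol.

Next come the transition states, and a chemist wants to see what the hydrogen is doing in each. For these, the bond orders are of Wiberg's kind, in the IAO basis, at B3LYP-D3(BJ)/def2-SVP. Take path 1 and its hydrogen H1: H1-O10 has made 52% of its change in bond order at the transition state of path 1, and H1-C1 has made 50% of its change in bond order. H1-O10 and H1-C1 are about equally far along at the transition state of path 1. Turning to path 2 and its hydrogen H2, H2-O10 has made 52% of its change in bond order at the transition state of path 2, and H2-C2 has made 54% of its change in bond order. At the transition state of path 2, H2-C2 and H2-O10 are about equally far along. The transition state is central in both paths. The two paths are about the same in the mean share of their change in bond order that the three forming and breaking bonds have made, the share of its change in bond order that C5-S7 has made and the synchronicity, all at the transition state.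

One further pair of barriers stands beside these: the barrier in electronic energy above the reactant at its lowest located minimum at B3LYP-D3(BJ)/def2-SVP in the gas phase on path 1, 30.7 kcal/mol, is higher than that on path 2, 26.9 kcal/mol.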